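`C[CH:8](C)C.N[NH:6][CH:2]=O`

Which bonds change in this step, and how high is its barrier? The ring of reacting atoms at the saddle point holds four atoms, C8, H8, N6 and C2, and they belong to the reaction `C[CH:8](C)C.N[NH:6][CH:2]=O>>C[C:8](C)(C)[CH:2]=O.N[NH2:6]`. A class here gathers steps in which the same bonds change; in this step a carbon-carbon bond forms, a hydrogen-nitrogen bond forms, a carbon-hydrogen bond breaks and a carbon-nitrogen bond breaks; its fellow members are steps that start from two molecules, from a public data set, recomputed here. The class takes in which changing bonds share an atom and leaves out all else in a structure; in size the members go up to 10 non-hydrogen atoms.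

Take the molecules one at a time. One of them, `C[CH:8](C)C`, is isobutane: C8 is its central, tertiary carbon, and it bears three methyl groups and the hydrogen H8. The other, `N[NH:6][CH:2]=O`, is formic hydrazide. C2 is its formyl carbon, with a double bond to oxygen, a hydrogen of its own and a single bond to N6. N6 is the nitrogen of the pair that carries the formyl group: it bears one hydrogen, and its neighbour is an amino group. Both molecules are neutral as drawn.

Now the changes. C8-H8 breaks and H8-N6 forms: H8 leaves carbon for nitrogen. N6-C2 breaks and C8-C2 forms: the formyl group leaves nitrogen for carbon. In the aldehyde `C[C:8](C)(C)[CH:2]=O`, C8 bears three methyl groups and C2, and C2 bears its oxygen, its hydrogen and C8. In hydrazine, `N[NH2:6]`, N6 bears two hydrogens and the amino group.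

Measured from the separated molecules, the two barriers share one level, B3LYP-D3(BJ)/def2-SVP in the gas phase, which also gave geometries and harmonic frequencies; in this class two molecules meet at the saddle point. Vibrations keep half a quantum each even at absolute zero: the zero-point energy; its change on the way to the saddle point goes into the barrier. For this step the calculation gives 75.4 kcal/mol in electronic energy and 73.4 kcal/mol with zero-point energy: its correction is -2.0 kcal/mol. 130 steps of the class are counted: their median correction is -1.6 kcal/mol, and four of five run from -2.6 kcal/mol to -0.4 kcal/mol; this step's correction lies inside that range. To estimate a further step of this class, take 1.6 kcal/mol off its electronic barrier and expect to be within 1.2 kcal/mol, as for at least four in five counted steps. The rule's answer for this step is 73.8 kcal/mol, the calculated barrier 73.4 kcal/mol; they part by 0.4 kcal/mol: inside the margin.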